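Notes on one step, for later. Start at the reactant end of the path, where every bond still stands as drawn: `C[C:4]1=[CH:6][CH2:3][S:2](=O)(=O)[CH2:1][CH:8]=[C:7]1c1ccncc1>>C/[C:4]([CH:6]=[CH2:3])=[C:7](\c1ccncc1)[CH:8]=[CH2:1].O=[S:2]=O`. On the left is one molecule, a seven-membered ring of six carbons and one sulfur. Going round from the sulfur, the ring reads S2, C3, C6, C4, C7, C8, C1 and back to S2. S2 carries two oxygens, each double-bonded to it. C3 and C1, its two ring neighbours, are methylene carbons. The drawn double bonds of the ring are C6-C4 and C7-C8, and the single bond C4-C7 links them, so the ring holds a diene. C6 and C8 each carry one hydrogen. C4 carries a methyl group. C7 carries a pyridine ring, joined through the carbon opposite the ring nitrogen. These two groups stand on neighbouring atoms, the two inner carbons of the diene. The two sides of the ring differ: going out from S2, the way through C3 and C6 reaches the methyl-bearing carbon, and the way through C1 and C8 reaches the pyridine-bearing carbon. On the right are two molecules. Sulfur dioxide holds S2 and the two oxygens. The other is an open chain of six carbons, C3, C6, C4, C7, C8, C1 in that order, still with the methyl group on C4 and the pyridine ring on C7.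

The step drawn here, read from left to right, is a cheletropic loss of sulfur dioxide from a 2,7-dihydrothiepine 1,1-dioxide to a hexa-1,3,5-triene whose middle double bond is cis along the chain. In the triene that forms, the chain runs cis through the middle double bond, so the two other groups on that bond, one of them a methyl group, stand cis to each other; whether the bond is labelled E or Z depends only on the priority ranks of its groups.

Now the bonds, read from the drawing. Two bonds break, C3-S2 and C1-S2, and S2 leaves with both its oxygens. The seven-membered ring is gone. C3-C6 rises to a double bond. C8-C1 rises to a double bond. C4-C7 rises to a double bond. C6-C4 drops to a single bond. C7-C8 drops to a single bond. C3 and C1, the carbons that lose the sulfur, become the two methylene ends of the triene, each still with its two hydrogens. C4 and C7, bearing the methyl group and the pyridine ring, become the two carbons of the middle double bond. The bonds of the pyridine ring stay as drawn.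

At B3LYP-D3(BJ)/def2-SVP in the gas phase: electronic energies, counted from the minimum at the reactant end of the path; a bond's progress is the share made of its change in Wiberg bond order between the path's two ends. 23.3 kcal/mol is the barrier, +16.4 kcal/mol the reaction energy. The saddle point has C3-S2 at 2.49 Å (bond order 0.21) and C1-S2 at 2.32 Å (bond order 0.29). On the mean the two breaking bonds have come 67% of their way at the saddle point; the 106 steps of its class computed alike show a median of 64%, eight of ten between 59% and 67%: this step lies at the upper edge of that span, within a point of its end. These steps split at their median reaction energy, +12.3 kcal/mol: the less uphill half has its saddle points at a median of 63%, the other half at 65%: 2 points apart, the less uphill half the less far along, but step by step the tie is weak (a correlation of +0.47 between reaction energy and progress; under +0.50): in this class the two halves do not part clearly; this step is of the more uphill half. Its class beside two others computed alike, in the order of their median reaction energies; each gives that median and the median of how far the bonds have come at the saddle points: a 1,3-dipolar cycloaddition of a nitrile ylide to an alkene, 171 steps: -61.9 kcal/mol, 23%; a 1,3-dipolar cycloaddition of an azimine to an alkene, 227 steps: -29.2 kcal/mol, 38%; this step's class, 106 steps: +12.3 kcal/mol, 64%. Within 5 points of the median of this step's class: there lie eight of ten or more of its steps, and so much a next step of the class has to allow for. With the geometries unchanged, a better level, ωB97M-V/def2-TZVP, gives this step a barrier of 40.1 kcal/mol and a reaction energy of +25.5 kcal/mol. At ωB97M-V/def2-TZVP the median reaction energy for this step's class would be about +22 kcal/mol in place of +12.3 kcal/mol. At ωB97M-V/def2-TZVP the median reaction energy for the 1,3-dipolar cycloaddition of a nitrile ylide to an alkene would be about -70 kcal/mol in place of -61.9 kcal/mol.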